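In `[H]/[C-:6]=[O+:1]\[H].C=C(N[CH3:9])N(C)C>>C=C(N[CH2:9][CH2:6][OH:1])N(C)C` two bonds have to be made, C6-H9 and C6-C9, and one has to be broken, C9-H9. C6-O1 drops to a single bond in the same step.

Start with the partners. In `[H]/[C-:6]=[O+:1]\[H]` the carbon C6 carries one hydrogen and is double-bonded to O1, which carries the other hydrogen. The second partner, `C=C(N[CH3:9])N(C)C`, has a carbon-carbon double bond with two nitrogens on one of its carbons. One nitrogen carries two methyl groups; the other carries a hydrogen and the methyl group C9. That double bond and both nitrogens are drawn unchanged in `C=C(N[CH2:9][CH2:6][OH:1])N(C)C`. H9 moves from C9 to C6, and C6 gets its bond to C9, so the carbon of the small partner ends up inserted into a carbon-hydrogen bond of the methyl group. C9 is now a methylene group, C6 is a second methylene group, and O1 is the hydroxyl group at the end of a two-carbon chain on nitrogen.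

For a chemist planning around this step, three things stay open. Where on the path does the transition state lie? Do the bonds change together or one after the other? And how high is the barrier?

Two ground rules are needed to follow the path. Unless something else is named, an energy here is an electronic energy at B3LYP-D3(BJ)/def2-SVP in the gas phase, and a barrier is counted from the complex of the two partners. The charges are IAO charges and the bond orders are of Wiberg's kind, in the IAO basis.

The atom to watch is H9, with its distances to C6 and C9, and alongside them the distance C6-C9. At 2% of the stretch of the path in which the bonds change the electronic energy at B3LYP-D3(BJ)/def2-SVP in the gas phase is 4.2 kcal/mol above the complex of the two partners, with C6-H9 at 2.03 Å (bond order 0.06), C6-C9 at 2.89 Å (0.05), C9-H9 at 1.12 Å (0.89).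

Now go to the top of the climb. The transition state lies at 56% of the stretch of the path in which the bonds change, and judged by how far the bond changes have come, the transition state is central. At the transition state C6, H9 and C9 form a ring of three atoms, and C6-O1 lies outside it.

How high is that top? The climb comes out as a 14.1 kcal/mol barrier in electronic energy above the complex of the two partners at B3LYP-D3(BJ)/def2-SVP in the gas phase. The same climb also comes out as an 18.6 kcal/mol barrier in electronic energy above the complex of the two partners at ωB97M-V/def2-TZVP//B3LYP-D3(BJ)/def2-SVP in the gas phase.

Now the timing of the bonds. Along the path the bonds change in one stage. Bond by bond, C6-H9 is half changed at 52% of the stretch of the path in which the bonds change, C9-H9 is half changed at 52% of that stretch, and C6-C9 is half changed at 57% of that stretch.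

And where does the new carbon-carbon bond stand at the top of the climb? At the transition state, C6-C9 is less advanced than C6-H9, and at the transition state, C9-H9 is further along than C6-C9.

Beyond the top, the same three distances are the ones to read again, now with H9 on the C6 side. At 76% of the stretch of the path in which the bonds change the electronic energy at B3LYP-D3(BJ)/def2-SVP in the gas phase is 2.0 kcal/mol below the complex of the two partners, with C6-H9 at 1.09 Å (bond order 0.92), C6-C9 at 2.28 Å (0.71), C9-H9 at 2.02 Å (0.03).

The point at 76% of that stretch is not the path's end: its energy stands 65.0 kcal/mol above the minimum at the product end of the path. The calculation finds a -67.0 kcal/mol reaction energy in electronic energy between the minima at the two ends of the path at B3LYP-D3(BJ)/def2-SVP in the gas phase.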